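Which number is the barrier of this step, `[CH3:1][OH:7].Fc1cc(F)cc(C[CH:4]=[O:6])c1>>[CH2:1]=[O:7].Fc1cc(F)cc(C[CH2:4][OH:6])c1`?

Good question, and we start with the bonds. Two bonds have to form, H1-C4 and H7-O6, and two have to break, H1-C1 and O7-H7. Read across the arrow: H1 leaves C1 for C4, and H7 leaves O7 for O6. C1-O7 rises to a double bond and C4-O6 drops to a single bond. The two fluorines on the ring and the methylene group beside C4 stand unchanged on both sides.

As drawn, from left to right, this step is an uncatalysed transfer of two hydrogens from an alcohol to a carbonyl group.

The several numbers you have seen all belong to one saddle point of this step. So three things stay open. From which zero is the climb counted? How far apart do the possible zeros lie? And what do other levels of theory give on the same geometries?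

We need a convention before any energy. Barriers are counted from the separated molecules; unless something else is named they are given in electronic energy, in the gas phase, at ωB97M-V/def2-TZVP//B3LYP-D3(BJ)/def2-SVP. On that count the step has a 29.2 kcal/mol barrier in electronic energy above the separated molecules at ωB97M-V/def2-TZVP//B3LYP-D3(BJ)/def2-SVP in the gas phase.

Now take as the zero the complex that the two molecules form. The same saddle point then carries a 36.9 kcal/mol barrier in electronic energy above the complex of the two partners at ωB97M-V/def2-TZVP//B3LYP-D3(BJ)/def2-SVP in the gas phase. Both numbers belong to that one saddle point, and both are correct.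

How far apart do the two zeros lie? Counted from the complex of the two partners the barrier in electronic energy at B3LYP-D3(BJ)/def2-SVP in the gas phase is 11.2 kcal/mol higher than counted from the separated molecules. Keep basis-set superposition in mind: with a double-zeta basis, partners that sit close use each other's basis functions, so the complex and the saddle point both come out a few kcal/mol too low relative to the separated molecules.

That leaves the level of theory, with the geometries held as they are. With the saddle point and the minima on both sides kept as optimised at B3LYP-D3(BJ)/def2-SVP, the barrier in electronic energy above the separated molecules in the gas phase comes to 19.6 kcal/mol at B3LYP-D3(BJ)/def2-SVP, 25.4 kcal/mol at B3LYP-D3(BJ)/def2-TZVP, 27.9 kcal/mol at M06-2X/6-311+G(d,p), 28.3 kcal/mol at ωB97X-D/def2-TZVP and 29.2 kcal/mol at ωB97M-V/def2-TZVP. Now the shifts, one by one. Set against B3LYP-D3(BJ)/def2-SVP, B3LYP-D3(BJ)/def2-TZVP//B3LYP-D3(BJ)/def2-SVP raises the barrier, counted from the separated molecules, by 5.8 kcal/mol, both in electronic energy in the gas phase. Next, set against B3LYP-D3(BJ)/def2-SVP, M06-2X/6-311+G(d,p)//B3LYP-D3(BJ)/def2-SVP raises the barrier, counted from the separated molecules, by 8.3 kcal/mol, both in electronic energy in the gas phase. And set against B3LYP-D3(BJ)/def2-SVP, ωB97X-D/def2-TZVP//B3LYP-D3(BJ)/def2-SVP raises the barrier, counted from the separated molecules, by 8.7 kcal/mol, both in electronic energy in the gas phase.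

Where does the step lead? The step has a 3.1 kcal/mol reaction energy in electronic energy between the minima at the two ends of the path at ωB97M-V/def2-TZVP//B3LYP-D3(BJ)/def2-SVP in the gas phase. The path has a 3.0 kcal/mol reaction energy in electronic energy between the minima at the two ends of the path at B3LYP-D3(BJ)/def2-SVP in the gas phase.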